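`C=C[C:1]#[N+:4][O-:8].FC(F)(F)Oc1ccc([C:5]#[N:6])cc1`

How high is the barrier when this vinyl-bearing nitrile oxide meets this aryl nitrile, and how much of that number belongs to the calculation behind it?

Begin with the groups on the reacting atoms: a vinyl group sits on C1 of the one molecule and a substituted benzene ring on C5 of the other, as the drawing shows: `C=C[C:1]#[N+:4][O-:8].FC(F)(F)Oc1ccc([C:5]#[N:6])cc1>>C=C[c:1]1[n:4][o:8][c:5](-c2ccc(OC(F)(F)F)cc2)[n:6]1`. As drawn, from left to right, this step is a 1,3-dipolar cycloaddition of a nitrile oxide to a nitrile.

Take the nitrile oxide, `C=C[C:1]#[N+:4][O-:8]`. Its carbon C1 carries the vinyl group and is triply bonded to N4; N4 bears the formal positive charge, and O8, bonded to N4, bears the formal negative charge. The nitrile, `FC(F)(F)Oc1ccc([C:5]#[N:6])cc1`, has C5 triply bonded to the terminal nitrogen N6. C5 stands on a benzene ring, and the ring carbon opposite the point of attachment carries a trifluoromethoxy group.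

Two bonds form. C1-N6 joins the carbon of the nitrile oxide to the nitrogen of the nitrile, and O8-C5 joins the oxygen of the nitrile oxide to the nitrile carbon. C1-N4, triple in the nitrile oxide, is a double bond as drawn in the product, and N6-C5, triple in the nitrile, is a double bond there too. The product, `C=C[c:1]1[n:4][o:8][c:5](-c2ccc(OC(F)(F)F)cc2)[n:6]1`, holds a new five-membered oxadiazole ring, in which C1 keeps the vinyl group, C5 keeps the benzene ring, and the formal charges on N4 and O8 are gone.

The geometries come from B3LYP-D3(BJ)/def2-SVP; the barriers, electronic energies in the gas phase, count from the separated molecules. 8.3 kcal/mol at B3LYP-D3(BJ)/def2-SVP, 11.3 kcal/mol at B3LYP-D3(BJ)/def2-TZVP: this step's barrier moves by +3.0 kcal/mol between the two. The class's own record, 56 steps computed alike: a median move of +2.6 kcal/mol, eight of ten from +1.9 kcal/mol to +3.4 kcal/mol: this step lies inside that span. In eight of ten or more of these steps the class's median, added to the barrier at B3LYP-D3(BJ)/def2-SVP, gave the barrier at B3LYP-D3(BJ)/def2-TZVP to within 0.8 kcal/mol: on a next step of the class computed alike allow for that much. On this step itself 8.3 kcal/mol with the median added gives 10.9 kcal/mol, 0.4 kcal/mol from the 11.3 kcal/mol at B3LYP-D3(BJ)/def2-TZVP: within that allowance; without the median added the miss is 3.0 kcal/mol; this step is itself among the 56 steps counted.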